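`[H]/N=C\[C:9](=[C:8]=C)[NH:4][C:3](=O)O`

N4 carries one hydrogen and the carboxyl carbon C3, which holds a carbonyl oxygen and a hydroxyl group, so the reactant is a carbamic acid. The other neighbour of N4 is C9, which also bears an imine group and is double-bonded to C8, the central carbon of an allene that ends in a methylene group. The step as drawn is `[H]/N=C\[C:9](=[C:8]=C)[NH:4][C:3](=O)O>>[H]/N=C\[C:9]([C:8](=C)[C:3](=O)O)=[N:4]/[H]`. A class here gathers steps in which the same bonds change; in this step a carbon-carbon bond forms, a carbon-nitrogen bond breaks, a carbon-nitrogen single bond becomes a double bond and a carbon-carbon double bond becomes a single bond; its fellow members are steps that start from one molecule, from two public data sets, recomputed here. In the steps of one class the same bonds change and the same ones share an atom; the members have at most 10 non-hydrogen atoms. C8 bears no group beyond its two carbon neighbours, and C3 is the atom that changes partner. C3-N4 breaks and C3-C8 forms in the same step. C9-N4 rises to a double bond, and C9-C8 drops to a single bond. At the saddle point the reacting atoms C3, N4, C9 and C8 form a ring of four atoms. The product is a carboxylic acid: C8 now bears the acid group beside its methylene, N4 bears one hydrogen and forms a new imine group with C9, and C9 links that group to the old imine group and to C8. Measured from the minimum at the reactant end of the path, the two barriers share one level, B3LYP-D3(BJ)/def2-SVP in the gas phase, which also gave geometries and harmonic frequencies; in this class one molecule passes through the saddle point. A barrier with zero-point energy is the electronic barrier plus the change in the energy that vibrations retain at absolute zero. This step's barrier is 58.0 kcal/mol in electronic energy and 55.9 kcal/mol with zero-point energy: a correction of -2.1 kcal/mol. The class is counted over 194 steps: their median correction is -2.3 kcal/mol, and four in five of them fall between -3.1 kcal/mol and -1.6 kcal/mol; the step told here lies inside that range. The rule to carry over: electronic barrier less 2.3 kcal/mol gives the barrier with zero-point energy, within 0.8 kcal/mol for at least four in five counted steps. 58.0 kcal/mol less 2.3 kcal/mol leaves 55.7 kcal/mol; computed: 55.9 kcal/mol; the gap, 0.2 kcal/mol, lies inside the margin.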